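Describe the step `C/[C:7]([CH3:1])=[C:9](\c1ccccc1F)[CH:4]=[O:8]>>C[C:7](=[CH2:1])/[C:9](c1ccccc1F)=[CH:4]\[OH:8]` along its path, from the bonds that change to the height of its barrier.

The reactant is an aldehyde with a carbon-carbon double bond next to the carbonyl group. C7, one end of that double bond, carries two methyl groups, and one of them is C1 with its hydrogen H1. C9, the other end, carries the carbonyl carbon C4 and a phenyl ring with a fluorine on the ring carbon next to the point of attachment. C4 holds one hydrogen and the double bond to O8. Along the chain, C1 is joined to C7, C7 to C9, C9 to C4 and C4 to O8, so H1 travels from one end of this five-atom chain to the other. Comparing the two sides, H1-O8 forms and H1-C1 breaks. The drawing also moves the double bonds: C1-C7 rises to a double bond, C7-C9 drops to a single bond, C9-C4 rises to a double bond, and C4-O8 drops to a single bond. On the product side C7 carries the methylene carbon C1, C4 carries the hydroxyl group, and the two double bonds are joined through C7-C9. The other methyl group on C7 and the fluorinated ring are drawn alike on both sides.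

The step drawn here, read from left to right, is a [1,5] sigmatropic shift of hydrogen from a methyl group, cis to the carbonyl group, to the oxygen of an enone or enal, giving a dienol.

Energies and bond orders come in from here on. Unless something else is named, an energy here is an electronic energy at B3LYP-D3(BJ)/def2-SVP in the gas phase, and a barrier is counted from the minimum at the reactant end of the path. The bond orders are of Wiberg's kind, in the IAO basis and the charges are IAO charges.

Where does the transition state lie? 46% of the stretch of the path in which the bonds change lies before the transition state. How far have the forming and breaking bonds come there on average? Early or late is judged here by the bond orders: on average the two forming and breaking bonds have come 53% of their way at the transition state (early under 40%, late over 60%), which makes it central; the place on the way, in per cent of the stretch, is a second measure. How high is that point, and where does H1 stand in it, between C1 and O8? Once 46% of the stretch of the path in which the bonds change lies behind, the electronic energy at B3LYP-D3(BJ)/def2-SVP in the gas phase has come to 25.4 kcal/mol above the minimum at the reactant end of the path; H1-O8 measures 1.25 Å (bond order 0.41), H1-C1 measures 1.39 Å (0.44). In the calculation the climb to the transition state comes out as a 25.4 kcal/mol barrier in electronic energy above the minimum at the reactant end of the path at B3LYP-D3(BJ)/def2-SVP in the gas phase. Beside it stands a 28.7 kcal/mol barrier in electronic energy above the minimum at the reactant end of the path at ωB97M-V/def2-TZVP//B3LYP-D3(BJ)/def2-SVP in the gas phase. The path runs in one stage.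

On the other side of the transition state, the atoms to look at are once more H1, O8 and C1. Once 99% of the stretch of the path in which the bonds change lies behind, the electronic energy at B3LYP-D3(BJ)/def2-SVP in the gas phase has come to 12.7 kcal/mol above the minimum at the reactant end of the path; H1-O8 measures 0.98 Å (bond order 0.76), H1-C1 measures 1.88 Å (0.07). The point at 99% of that stretch is not the path's end: its energy stands 3.5 kcal/mol above the minimum at the product end of the path. The step carries a reaction energy of 9.2 kcal/mol in electronic energy between the minima at the two ends of the path at B3LYP-D3(BJ)/def2-SVP in the gas phase.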